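I start at the reactant end, where every bond still stands as drawn on the left. Here is the whole step: `C[C:6]#[N+:1][CH2-:4].C1C[C:3](=[O:8])CCO1>>C[C:6]1=[N:1][CH2:4][O:8][C:3]12CCOCC2`. I read the left side first. One partner is a short chain. C6 carries a methyl group and is triple-bonded to N1 as drawn. N1 holds the formal plus charge. N1 is also joined to C4, a methylene end with the formal minus charge. So I have a row of three heavy atoms: C6, N1, C4. The other partner is a six-membered ring with one oxygen in it. C3 belongs to that ring and is double-bonded to O8.

As drawn, from left to right, this step is a 1,3-dipolar cycloaddition of a nitrile ylide to a carbonyl group.

Now the right side. C6 is joined to C3. C4 is joined to O8. So two bonds form: C6-C3 and C4-O8. C3-O8 drops to a single bond, and C6-N1 drops from a triple to a double bond. The atoms of the new ring are C6, N1, C4, O8 and C3. C3 belongs to both rings and carries four single bonds. Both formal charges are gone on this side. That is all I can read from the drawing. Now I need numbers.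

I fix my terms: energies are given in electronic energy at B3LYP-D3(BJ)/def2-SVP in the gas phase and a barrier is counted from the complex of the two partners, unless something else is named. Charges are IAO charges and bond orders are Wiberg bond orders in the IAO basis.

I look at the atoms that have to meet: C6 with C3, and C4 with O8. The point at 3% of the stretch of the path in which the bonds change has an electronic energy at B3LYP-D3(BJ)/def2-SVP in the gas phase of 4.4 kcal/mol above the complex of the two partners, with 2.61 Å for C6-C3 (bond order 0.09), 2.94 Å for C4-O8 (0.03).

Where on the path does the transition state lie? 48% of the stretch of the path in which the bonds change lies before the transition state.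

How far have the two forming bonds come there? At the transition state the two forming bonds stand, on average, at 26% of their change in bond order; under 40% counts as early and over 60% as late, so it is early; the per cent of the stretch measures something else, the place on the way.

How high is the barrier? The climb comes out as an 8.0 kcal/mol barrier at B3LYP-D3(BJ)/def2-SVP in the gas phase, in electronic energy, above the complex of the two partners. Beside it stands an 8.3 kcal/mol barrier at ωB97M-V/def2-TZVP//B3LYP-D3(BJ)/def2-SVP in the gas phase, in electronic energy, above the complex of the two partners.

The path runs in one stage.

I go on to C6-C3 and C4-O8 once more, at the far edge of the stretch. The point at 100% of the stretch of the path in which the bonds change has an electronic energy at B3LYP-D3(BJ)/def2-SVP in the gas phase of 38.3 kcal/mol below the complex of the two partners, with 1.57 Å for C6-C3 (bond order 0.94), 1.59 Å for C4-O8 (0.86).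

The path goes on beyond the point at 100% of that stretch: the energy there is still 10.4 kcal/mol above the minimum at the product end of the path.

The step comes out at a -48.7 kcal/mol reaction energy at B3LYP-D3(BJ)/def2-SVP in the gas phase, in electronic energy, between the minima at the two ends of the path. For steps of this kind the more reliable ωB97M-V/def2-TZVP puts the reaction energy about 7 kcal/mol lower than B3LYP-D3(BJ)/def2-SVP does, which would make it about -56 kcal/mol for this step.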